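Which ways can `Brc1ccoc1` add to `O=CC1CC1`, and how do the barriers of those ways compare?

Let us begin with what the drawings show. In `Br[c:8]1[cH:4][cH:9]o[cH:1]1`, the bromine sits on C8. Next to C8 stands C1, which is also bonded to the ring oxygen. The other carbon on that oxygen is C9, and it is bonded to C4. In `C1CC1[CH:7]=[O:5]`, the cyclopropyl group sits on C7, the carbon of the carbonyl group, and O5 is its oxygen.

The aldehyde can bridge C1 and C9 in two ways. In the para paths, the new bonds are C9-C7 and C1-O5. In the meta paths, the new bonds are C1-C7 and C9-O5. In every path, C7-O5, C1-C8 and C4-C9 drop to single bonds and the bond between C8 and C4 rises to a double bond. Each pair of new bonds can close through an exo or an endo transition state, and that makes four paths. The reacting atoms form a ring of six atoms in all of them. The exo para path gives `BrC1=C[C@H]2O[C@@H]1O[C@@H]2C1CC1` and the endo para path gives `BrC1=C[C@@H]2O[C@H]1O[C@@H]2C1CC1`. The exo meta path gives `BrC1=C[C@H]2O[C@@H]1[C@H](C1CC1)O2` and the endo meta path gives `BrC1=C[C@@H]2O[C@H]1[C@H](C1CC1)O2`.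

What should one expect from these structures? The forecaster reasoned that the carbon-carbon bond would form ahead of the carbon-oxygen bond. The forecaster thought that positive charge would then build up on the three furan carbons not yet bonded to the aldehyde. In a meta path, that charge should lie on C8, C4 and C9, with help from the ring oxygen at C9 and from the bromine at C8. In a para path, it should lie on C1, C8 and C4, with help from the ring oxygen alone. The forecaster expected that exo would lie below endo in each pair. It reasoned that the endo arrangement would set the cyclopropyl group over the bromine-bearing carbon with nothing to compensate, a premise that is mistaken for the endo para path, where the group would lie over C4. The forecaster expected that this gap would be smaller than the gap between meta and para. The forecaster expected that the exo meta path would have the smallest barrier, followed by the endo meta, exo para and endo para paths.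

Unless something else is named, an energy here is an electronic energy at ωB97M-V/def2-TZVP on geometries from B3LYP-D3(BJ)/def2-SVP in the gas phase, and a barrier is counted from the separated molecules. The blind forecast that the barriers would rise in the order the exo meta path, the endo meta path, the exo para path and the endo para path holds as far as the calculation tells them apart: in rising order of the barrier in electronic energy above the separated molecules at ωB97M-V/def2-TZVP//B3LYP-D3(BJ)/def2-SVP in the gas phase: the endo meta path, 26.5 kcal/mol, and the exo meta path, 26.5 kcal/mol, about the same; the endo para path, 27.9 kcal/mol, and the exo para path, 28.2 kcal/mol, about the same.

Now look at the two meta barriers side by side: the barrier in electronic energy above the separated molecules at ωB97M-V/def2-TZVP//B3LYP-D3(BJ)/def2-SVP in the gas phase of the exo meta path and that of the endo meta path lie 0.0 kcal/mol apart, which counts as about the same. The endo meta path and the exo meta path lie too close to name a winner. Between the two endo paths, the barrier in electronic energy above the separated molecules at ωB97M-V/def2-TZVP//B3LYP-D3(BJ)/def2-SVP in the gas phase of the endo meta path lies 1.4 kcal/mol below that of the endo para path. Across the exo para and endo meta paths, the barrier in electronic energy above the separated molecules at ωB97M-V/def2-TZVP//B3LYP-D3(BJ)/def2-SVP in the gas phase of the exo para path lies 1.7 kcal/mol above that of the endo meta path. The series as a whole shows a range of 1.7 kcal/mol between the lowest and the highest value of the barrier in electronic energy above the separated molecules at ωB97M-V/def2-TZVP//B3LYP-D3(BJ)/def2-SVP in the gas phase in the series.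

What do the transition states look like? To follow the new bonds we need one convention: by bond order is meant the Wiberg bond order in the IAO basis, by charge the IAO charge, at B3LYP-D3(BJ)/def2-SVP. Take the meta pair first. C1-C7 has made 63% of its change in bond order at the transition state of the exo meta path, and C9-O5 has made 41% of its change in bond order. At the transition state of the exo meta path, C9-O5 is less advanced than C1-C7. Then comes its endo partner. C1-C7 has made 62% of its change in bond order at the transition state of the endo meta path, and C9-O5 has made 42% of its change in bond order. C1-C7 is further along than C9-O5 at the transition state of the endo meta path. Now the para pair. C9-C7 has made 60% of its change in bond order at the transition state of the exo para path, and C1-O5 has made 42% of its change in bond order. C9-C7 has made 60% of its change in bond order at the transition state of the endo para path, and C1-O5 has made 43% of its change in bond order. The transition state is central in all four paths.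

Turn next to the oxygen of the aldehyde. The meta pair shows a charge of -0.49 e on O5 at the transition state of the exo meta path and a charge of -0.48 e on O5 at the transition state of the endo meta path. The para pair shows a charge of -0.47 e on O5 at the transition state of the exo para path and a charge of -0.47 e on O5 at the transition state of the endo para path.

Finally, consider the products of the four paths: in rising order of the reaction energy in electronic energy between the separate, relaxed molecules of the two sides at ωB97M-V/def2-TZVP//B3LYP-D3(BJ)/def2-SVP in the gas phase: the endo meta path, 2.3 kcal/mol, and the exo meta path, 2.3 kcal/mol, and the endo para path, 2.5 kcal/mol, and the exo para path, 2.7 kcal/mol, about the same.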